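In `C/[CH:1]=[CH:4]/[CH:6]=[CH:8]/C#N.FC(F)(F)[CH:5]=[O:7]>>C[C@H:1]1[CH:4]=[CH:6][C@@H:8](C#N)[C@H:5](C(F)(F)F)[O:7]1`, which bonds have to be made, which have to change, and how high is the barrier?

Two bonds have to be made, C8-C5 and C1-O7, and four others change their order. The step drawn here, read from left to right, is a hetero-Diels-Alder reaction of a diene with a heterodienophile.

Start with the diene, `C/[CH:1]=[CH:4]/[CH:6]=[CH:8]/C#N`. It is an open chain whose four reacting carbons are C1, C4, C6 and C8, drawn with double bonds between C1 and C4 and between C6 and C8, and a single bond between C4 and C6. C1 carries a methyl group, C8 carries a cyano group, and each of the four carbons carries one hydrogen. The two ends of the diene thus bear different groups.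

The heterodienophile, `FC(F)(F)[CH:5]=[O:7]`, is an aldehyde. C5 is its carbonyl carbon, joined by a double bond to O7, and C5 also carries one hydrogen and a trifluoromethyl group.

Now pair the ends. C8-C5 forms at the cyano-bearing end of the diene, and C1-O7 forms at the methyl-bearing end. C4-C1 drops to a single bond, C8-C6 drops to a single bond, and C6-C4 rises to a double bond. On the aldehyde, C5-O7 drops to a single bond.

What is new in the product, `C[C@H:1]1[CH:4]=[CH:6][C@@H:8](C#N)[C@H:5](C(F)(F)F)[O:7]1`, is a six-membered ring of five carbons and one oxygen, whose one carbon-carbon double bond lies between C4 and C6. O7 now links C1 and C5, and C1, C5 and C8 are drawn as three stereocentres, each still bearing its own group.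

At the saddle point the reacting atoms form a ring of six atoms, and the shape of this transition state is exo.

Barriers from the separated molecules, in electronic energy, in the gas phase, on geometries optimised at B3LYP-D3(BJ)/def2-SVP. 20.5 kcal/mol at B3LYP/def2-SVP, 11.8 kcal/mol at B3LYP-D3(BJ)/def2-SVP: this step's barrier moves by -8.7 kcal/mol between the two. The class's own record, 638 steps computed alike: a median move of -7.2 kcal/mol, eight of ten from -8.9 kcal/mol to -6.0 kcal/mol: this step lies inside that span. Add the class's median to a barrier at B3LYP/def2-SVP: in eight of ten or more of these steps the sum lay within 1.7 kcal/mol of the barrier at B3LYP-D3(BJ)/def2-SVP; on a next step of the class allow for as much. This step's own sum, 13.3 kcal/mol, misses its barrier at B3LYP-D3(BJ)/def2-SVP by 1.5 kcal/mol: within the allowance.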